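We start with what is drawn on the board. Our two five-membered rings are `CC[C:9]1=[CH:8][CH:2]=[CH:1]C1`, the ethyl member, and `Cl[C:9]1=[CH:8][CH:2]=[CH:1]C1`, the chloro member, and both meet the same partner, `O=C/[CH:6]=[CH:5]/Cl`. In each ring the diene ends are C9 and C1, joined through the ring methylene. The partner offers C5, which carries a chlorine, and C6, which carries the aldehyde group. Two bonds form, C9-C5 and C1-C6. Meanwhile C8-C2 rises to a double bond, and C9-C8, C2-C1 and C5-C6 each drop to a single bond. The one group we vary sits directly on C9, an atom that gains a bond, and its new neighbour C5 already bears a chlorine.

What would one expect from the drawings? The forecaster reasoned that an ethyl group on C9 would donate electrons and raise the occupied orbital of the diene. The forecaster thought that a chlorine on C9 would withdraw electrons inductively and leave a poorer diene. The two chlorines should repel each other as C9-C5 closes. The forecaster concluded that the ethyl member would have the lower barrier, and it guessed a figure for the gap.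

Energies are given in electronic energy at ωB97M-V/def2-TZVP//B3LYP-D3(BJ)/def2-SVP in the gas phase, unless something else is named, and a barrier is counted from the separated molecules. On the direction, the blind forecast that the ethyl member would have the lower barrier holds: the barrier in electronic energy above the separated molecules at ωB97M-V/def2-TZVP//B3LYP-D3(BJ)/def2-SVP in the gas phase for the chloro member, 15.2 kcal/mol, is higher than that for the ethyl member, 13.8 kcal/mol. The blind forecast of 2.5 kcal/mol for the gap by which the ethyl member would lie below the other, both barriers taken in electronic energy above the separated molecules at ωB97M-V/def2-TZVP//B3LYP-D3(BJ)/def2-SVP in the gas phase, came out 1.1 kcal/mol too large, which counts as a hit. With ethyl in place of chloro on C9, the barrier in electronic energy above the separated molecules at ωB97M-V/def2-TZVP//B3LYP-D3(BJ)/def2-SVP in the gas phase of the ethyl member lies 1.4 kcal/mol below that of the chloro member.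

Let us now take the two transition states, asking about C9-C5, the bond at the carbon that bears the group, and then about C1-C6 at the bare end. How far has each come in each member? By bond order is meant the Wiberg bond order in the IAO basis, at B3LYP-D3(BJ)/def2-SVP. The two members are about the same in the mean share of their change in bond order that the two forming bonds have made, the share of its change in bond order that C9-C5 has made, the share of its change in bond order that C1-C6 has made and the synchronicity, all at the transition state. The transition state is early in both members.

Where does the step end? The ethyl member comes to a reaction energy for the ethyl member of -30.7 kcal/mol in electronic energy between the separate, relaxed molecules of the two sides at ωB97M-V/def2-TZVP//B3LYP-D3(BJ)/def2-SVP in the gas phase. The chloro member comes to a reaction energy for the chloro member of -29.7 kcal/mol in electronic energy between the separate, relaxed molecules of the two sides at ωB97M-V/def2-TZVP//B3LYP-D3(BJ)/def2-SVP in the gas phase.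

One more comparison stands on the board: the barrier in electronic energy above the separated molecules at B3LYP-D3(BJ)/def2-SVP in the gas phase for the chloro member, 8.8 kcal/mol, is higher than that for the ethyl member, 7.2 kcal/mol.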